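`C[Si](C)(C)/[CH:1]=[CH:4]\C.C[C:2](=[O:9])[O:3][OH:8]`

One group separates the two alkenes: C1 bears a trimethylsilyl group in `C[Si](C)(C)/[CH:1]=[CH:4]\C` and a cyanomethyl group in `C/[CH:4]=[CH:1]\CC#N`, while C4 bears a methyl group in both. Each alkene meets the same peroxy acid, `C[C:2](=[O:9])[O:3][OH:8]`, and the two reactions are drawn alike: `C[Si](C)(C)/[CH:1]=[CH:4]\C.C[C:2](=[O:9])[O:3][OH:8]>>C[Si](C)(C)[C@H:1]1[C@@H:4](C)[O:8]1.C[C:2]([OH:9])=[O:3]` for the trimethylsilyl member and `C/[CH:4]=[CH:1]\CC#N.C[C:2](=[O:9])[O:3][OH:8]>>C[C@@H:4]1[C@H:1](CC#N)[O:8]1.C[C:2]([OH:9])=[O:3]` for the cyanomethyl member. C4-O8 and C1-O8 form and close the epoxide ring, O8-O3 and O8-H8 break, and H8-O9 forms. The varied group therefore sits on a reacting atom, C1, which takes a new bond to O8. In the trimethylsilyl member, silicon is bonded to C1 directly; in the cyanomethyl member, a methylene end stands between C1 and the cyano group.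

How high is the barrier with each group? At the transition state, how do the bonds at C1 and C4 stand, and what charge does C1 carry? Where does each reaction end?

Here the level is ωB97M-V/def2-TZVP//B3LYP-D3(BJ)/def2-SVP in the gas phase, energies are told in electronic energy and a barrier is measured from the separated molecules, save where something else is named. In the calculation, going from the trimethylsilyl member to the cyanomethyl member raises the barrier in electronic energy above the separated molecules at ωB97M-V/def2-TZVP//B3LYP-D3(BJ)/def2-SVP in the gas phase by 2.3 kcal/mol, from 21.8 kcal/mol to 24.1 kcal/mol.

Now the transition states. By bond order is meant the Wiberg bond order in the IAO basis, by charge the IAO charge, at B3LYP-D3(BJ)/def2-SVP. The varied group stands on C1. The bond to look at next is C1-O8. At the transition state of the trimethylsilyl member, C1-O8 is further along than O8-H8, and at the transition state of the trimethylsilyl member, C1-O8 is further along than H8-O9. Turning to the other group, C1-O8 is further along than O8-H8 at the transition state of the cyanomethyl member, and at the transition state of the cyanomethyl member, C1-O8 is further along than H8-O9.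

C4, the carbon with the methyl group, takes the other new bond to O8. At the transition state of the trimethylsilyl member, O8-H8 is less advanced than C4-O8, and C4-O8 is further along than O8-H8 at the transition state of the cyanomethyl member.

How does O8-O3, the bond that O8 must give up, stand against the new bond at C4? At the transition state of the trimethylsilyl member, O8-O3 is further along than C4-O8, and O8-O3 is further along than C4-O8 at the transition state of the cyanomethyl member. Against the new bond to H8, O8-O3 is further along than H8-O9 at the transition state of the trimethylsilyl member, and O8-O3 is further along than H8-O9 at the transition state of the cyanomethyl member.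

The two members are about the same in the mean share of their change in bond order that the several forming and breaking bonds have made, the charge on C4, the charge on O8, the charge on H8, the charge on O3, the charge on O9 and the synchronicity, all at the transition state. On the position along the path, the transition state is early in both members.

What charge does C1 carry, the atom that bears the varied group? The charge on C1 at the transition state of the trimethylsilyl member, -0.32 e, is more negative than that at the transition state of the cyanomethyl member, -0.02 e.

Where does each reaction end, with the epoxide `C[C@H]1O[C@H]1[Si](C)(C)C` on one side and the epoxide `C[C@H]1O[C@H]1CC#N` on the other? The reaction energy in electronic energy between the separate, relaxed molecules of the two sides at ωB97M-V/def2-TZVP//B3LYP-D3(BJ)/def2-SVP in the gas phase for the trimethylsilyl member, -48.2 kcal/mol, is higher than that for the cyanomethyl member, -52.0 kcal/mol.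

And the barriers with the method that supplied the geometries? The barrier in electronic energy above the separated molecules at B3LYP-D3(BJ)/def2-SVP in the gas phase for the trimethylsilyl member, 8.6 kcal/mol, is lower than that for the cyanomethyl member, 12.1 kcal/mol.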